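`c1ccc([C:7]2=[C:6](C3CC3)[C:4](=[O:2])[C:8](=[O:3])[O:9]2)cc1>>[O+:3]#[C-:8].c1ccc([C:7](=[O:9])[C:6](C2CC2)=[C:4]=[O:2])cc1`

`c1ccc([C:7]2=[C:6](C3CCC3)[C:4](=[O:2])[C:8](=[O:3])[O:9]2)cc1>>[O+:3]#[C-:8].c1ccc([C:7](=[O:9])[C:6](C2CCC2)=[C:4]=[O:2])cc1`

One class holds both reactions shown: taken from left to right as drawn, either one is a loss of carbon monoxide from a furan-2,3-dione to an alpha-oxoketene.

In the cyclopropyl member and the cyclobutyl member alike, the left-hand side is one molecule: a five-membered ring of C4, C6, C7, C8 and O9, with a phenyl group on C7, the carbonyl oxygen O2 on C4 and the carbonyl oxygen O3 on C8. The right-hand side is two molecules. One is carbon monoxide, made of C8 and O3. The other is the alpha-oxoketene, an open chain in which C6 is bonded to both C4 and C7, with O2 on C4, and O9 and the phenyl group on C7.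

Two bonds break, O9-C8 and C8-C4, and these are the two that tie C8 into the ring. No new link between separate atoms appears on the right-hand side; the new bonds there are multiple bonds between atoms already joined. O9-C7 rises to a double bond, the ketone of the product. C4-C6 rises to a double bond, the ketene unit. C6-C7 drops to a single bond. C8-O3, drawn double in the ring, is the triple bond of carbon monoxide on the right-hand side.

The one group changed from one member to the other is the carbon ring on C6: three-membered in the cyclopropyl member, four-membered in the cyclobutyl member. On each side of each reaction this group sits directly on C6, an atom at one end of both C4-C6 and C6-C7. C4, one end of the broken C8-C4, is next to C6, and O9-C8 lies further off.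

Either member's reaction energy is a difference between the separate, relaxed molecules of the two sides: right-hand side less left-hand side; the level B3LYP-D3(BJ)/def2-SVP and electronic energy are common to the four reaction energies; the four numbers rest on the structures optimised in the gas phase; a difference of 1.0 kcal/mol or less is too close to call; above that, the lower reaction energy is the more negative or less positive one.

The reaction energies in the gas phase are 25.3 kcal/mol (the cyclopropyl member) and 24.0 kcal/mol (the cyclobutyl member): the cyclobutyl member is lower in reaction energy by 1.3 kcal/mol.

The cyclopropyl member has a reaction energy of 25.8 kcal/mol in a conductor-like polarizable continuum model of toluene, the cyclobutyl member one of 24.8 kcal/mol: a difference of 1.0 kcal/mol, too close to call.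

The cyclobutyl member's reaction energy less the cyclopropyl member's equals the energy of an exchange on paper, in which the cyclobutyl member's reaction runs forwards and the cyclopropyl member's backwards.

From the gas phase to the conductor-like model of toluene, +0.5 kcal/mol is the shift of the cyclopropyl member's reaction energy and +0.8 kcal/mol that of the cyclobutyl member's; the difference was -1.3 kcal/mol and becomes -1.0 kcal/mol: a change of 0.3 kcal/mol.

Within the class (341 counted pairs from 235 reactions), one reaction energy shifts by 0.9 kcal/mol and a pair's difference by 0.2 kcal/mol (median sizes); in eight pairs out of ten the difference changes by 0.5 kcal/mol at most; ranking is possible in the gas phase for 196 pairs: in the conductor-like model of toluene the ranking comes out the same in 190, opposite in none, too close to call in 6; that count includes this pair.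

In the case of one more pair from this class, no correction is applied: the difference in the gas phase is taken over in the conductor-like model of toluene, and eight times out of ten that misses by 0.5 kcal/mol or less; the lower member stays the lower in 190 of 196 pairs that can be ranked; one reaction energy alone shifts by 0.9 kcal/mol in the median, at least double the 0.2 kcal/mol of a difference; whether the continuum model is right in itself, these counts do not say.

For this pair the rule is off by 0.3 kcal/mol, a miss within the 0.5 kcal/mol that covers eight pairs in ten; the ranking that can be given in the gas phase, with the cyclobutyl member lower, is too close to call in the conductor-like model of toluene.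

How often such an estimate holds was counted on some computed cases of the class; for further cases it may hold less often.

On the same geometries the more reliable ωB97M-V/def2-TZVP gives gas-phase reaction energies of +16.4 kcal/mol for the cyclopropyl member and +15.9 kcal/mol for the cyclobutyl member.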